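`[H]/[N:9]=[CH:5]/C=C.N[C:6](=[CH2:1])[CH3:4]`

On sight of the two structures the forecaster thought of a concerted ene-type reaction, with the amino-bearing alkene as the ene and the conjugated imine as the enophile. The forecaster pictured C1 attacking C5 while H4 passed from C4 to N9 through a single six-membered cyclic transition state. The amino group on C6 should push electron density onto C1 and should stabilise positive charge at C6. The forecaster reasoned that the vinyl group would make C5 a good electrophile. N9 should be a good proton acceptor. The forecaster judged that these complementary groups should make the barrier easy to cross. The forecaster reasoned that H4 would travel somewhat behind the formation of the carbon-carbon bond. That would leave C4-H4 stretched but unbroken and H4-N9 still fairly long, with the hydrogen closer to carbon than to nitrogen. The forecaster judged the bond changes to be roughly midway overall and expected a central transition state.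

Partner A is `[CH2:1]=[C:6]([CH3:4])N`, which bears C1, C4, C6 and H4, and partner B is `[H]/[N:9]=[CH:5]/C=C`, which bears C5 and N9. C1 is the methylene end of the alkene in partner A, C4 is its methyl carbon, and both stand on C6, which also bears the amino group. C5 is the imine carbon of partner B and bears the vinyl group, while N9 bears one hydrogen. C4-H4 breaks, while C1-C5 and H4-N9 form. C6-C1 drops to a single bond, C4-C6 rises to a double bond and C5-N9 drops to a single bond. The reacting atoms C1, C5, N9, H4, C4 and C6 make up a ring of six atoms. The path runs in one stage, through a saddle point with a single imaginary frequency of 1492i cm-1. C4-H4 makes up 51% of the stretching of the three forming and breaking bonds in the imaginary mode, H4-N9 makes up 49% of the stretching of the three forming and breaking bonds in the imaginary mode and C1-C5 makes up 0% of the stretching of the three forming and breaking bonds in the imaginary mode.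

The geometry of the moving hydrogen comes next. On its carbon side the path opens with C4-H4 measuring 1.10 Å at the reactant end of the path, against C4-H4 measuring 1.41 Å at the transition state. The forecast of 1.30 Å for C4-H4 is 0.11 Å shorter than the calculated value. On its nitrogen side the path closes with H4-N9 measuring 1.02 Å at the product end of the path, against H4-N9 measuring 1.30 Å at the transition state. The forecast of 1.45 Å for H4-N9 is 0.15 Å longer than the calculated value. The new carbon-carbon bond ends with C1-C5 measuring 1.56 Å at the product end of the path, and the saddle point has C1-C5 measuring 2.22 Å at the transition state.

The charges are IAO charges and the bond orders are of Wiberg's kind, in the IAO basis, at B3LYP-D3(BJ)/def2-SVP. The three bonds that form or break carry a C1-C5 bond order of 0.37 at the transition state, an H4-N9 bond order of 0.47 and a C4-H4 bond order of 0.44. The remaining bonds of the ring carry a C6-C1 bond order of 1.38, a C4-C6 bond order of 1.27 and a C5-N9 bond order of 1.44. C1-C5 has covered 39% of the way to its product bond order, H4-N9 has covered 51% of the way to its product bond order and C4-H4 has covered 54% of the way to its product bond order. By this measure, the forecast that H4 would travel behind the formation of the carbon-carbon bond does not hold. At the transition state, C4-H4 and H4-N9 are about equally far along. The optimised structure has a synchronicity of 0.90 at the transition state. The three forming and breaking bonds have made 48% of their change in bond order on average at the transition state. The blind forecast that the transition state would be central holds: the transition state is central.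

The frontier orbitals include the HOMO of partner A at -5.5 eV at B3LYP-D3(BJ)/def2-SVP and the LUMO of partner B at -1.4 eV at B3LYP-D3(BJ)/def2-SVP. Opposite them stand the HOMO of partner B at -7.2 eV at B3LYP-D3(BJ)/def2-SVP and the LUMO of partner A at 1.0 eV at B3LYP-D3(BJ)/def2-SVP. The gap from the HOMO of partner B to the LUMO of partner A at B3LYP-D3(BJ)/def2-SVP, 8.2 eV, is larger than the gap from the HOMO of partner A to the LUMO of partner B at B3LYP-D3(BJ)/def2-SVP, 4.0 eV. In terms of charge, partner A has given up 0.14 e of charge at the transition state, and partner B has taken up 0.14 e of charge at the transition state.

The energy of the step remains. Energies are given in electronic energy at ωB97M-V/def2-TZVP//B3LYP-D3(BJ)/def2-SVP in the gas phase, unless something else is named, and a barrier is counted from the complex of the two partners. The step as a whole comes with a reaction energy of -13.3 kcal/mol in electronic energy between the minima at the two ends of the path at ωB97M-V/def2-TZVP//B3LYP-D3(BJ)/def2-SVP in the gas phase. Split into its parts, the 35.7 kcal/mol of electronic energy to distort partner A, the 9.6 kcal/mol of electronic energy to distort partner B and the electronic interaction energy of -26.1 kcal/mol between them add up to the barrier of 19.2 kcal/mol in electronic energy above the separated molecules at B3LYP-D3(BJ)/def2-SVP in the gas phase. A further functional supplies a barrier of 30.4 kcal/mol in electronic energy above the complex of the two partners at M06-2X/def2-TZVP//B3LYP-D3(BJ)/def2-SVP in the gas phase. Last comes a barrier of 31.7 kcal/mol in electronic energy above the complex of the two partners at ωB97M-V/def2-TZVP//B3LYP-D3(BJ)/def2-SVP in the gas phase. The blind forecast of 22.0 kcal/mol for the barrier in electronic energy above the complex of the two partners at ωB97M-V/def2-TZVP//B3LYP-D3(BJ)/def2-SVP in the gas phase lies 9.7 kcal/mol under the calculated value.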